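`COC(=O)c1ccc(-[n:5]2[n:3][n:4][c:1](C(F)(F)F)[n:9]2)cc1`

Bonds to track: C1-N4 and N5-N3, both inside the ring of `COC(=O)c1ccc(-[n:5]2[n:3][n:4][c:1](C(F)(F)F)[n:9]2)cc1>>COC(=O)c1ccc([N-:5][N+:9]#[C:1]C(F)(F)F)cc1.[N:3]#[N:4]`. As drawn, from left to right, this step is a loss of dinitrogen from a 2-substituted tetrazole to a nitrile imine.

The left side is one molecule, `COC(=O)c1ccc(-n2nnc(C(F)(F)F)n2)cc1`, built on a five-membered ring of four nitrogens and one carbon. The right side is two molecules. One is `COC(=O)c1ccc([N-][N+]#CC(F)(F)F)cc1`, the nitrile imine, and the other is `N#N`, dinitrogen.

Both tracked bonds break. Those two cuts split the ring into two parts: N3 and N4 on one side, and N5, N9 and C1 on the other. N3 and N4 make up the dinitrogen. N5, N9 and C1 make up the open chain of the nitrile imine, with N9 in the middle.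

No pair of atoms is bonded on the right that was unbonded on the left. The new feature of the drawing is bond multiplicity: C1-N9 is drawn as a triple bond on the right, and N3-N4 is drawn as a triple bond too. Formal charges also appear on the right, minus on N5 and plus on N9, whereas the left side is drawn with none.

The two ends of the open chain carry the substituents. C1 bears the trifluoromethyl group. N5 bears a benzene ring, and the position para to N5 on that ring holds a methyl ester.

The two reaction energies told here are taken between the separate, relaxed molecules of the two sides, as the product side's energy less the reactant side's; the level is B3LYP-D3(BJ)/def2-SVP in the gas phase, for geometries and harmonic frequencies too; the class is one in which one molecule becomes two; 298.15 K, every species an ideal gas at 1 atm. This step's reaction energy is 20.8 kcal/mol in electronic energy and 4.7 kcal/mol in free energy: a correction of -16.1 kcal/mol. By itself the entropy term is -13.1 kcal/mol: each of the two products has translation and rotation of its own, where the one reactant had a single share; zero-point energy and thermal enthalpy make up the other -3.0 kcal/mol of the correction. For the 8,144 computed steps of whatever class in which one molecule becomes two, the largest with 24 non-hydrogen atoms, the corrections centre on a median of -15.1 kcal/mol, with four in five between -17.1 kcal/mol and -13.3 kcal/mol; a step of an unknown class can go by this: take 15.1 kcal/mol off its electronic reaction energy, give or take 2.0 kcal/mol. That margin comes from the steps counted, most of which lose a small molecule, and does not hold for every class: many steps that split a molecule take off about 18 kcal/mol. In this class by itself 274 steps are counted: a median correction of -16.5 kcal/mol, with four in five from -17.2 kcal/mol to -15.7 kcal/mol; the step told here stands inside that range. Knowing the class sharpens the estimate: take 16.5 kcal/mol off the electronic reaction energy of a further step to reach the one in free energy, margin 0.8 kcal/mol, as far as that range reaches from the median; what the margin covers is the correction's spread, not the error of a reaction energy. On this step, by the count of molecules alone, 20.8 kcal/mol less 15.1 kcal/mol gives 5.7 kcal/mol, 1.0 kcal/mol from the computed 4.7 kcal/mol: inside the count's margin of 2.0 kcal/mol. By the class's median, 20.8 kcal/mol less 16.5 kcal/mol, the estimate for this step is 4.3 kcal/mol: a gap of 0.4 kcal/mol to the computed 4.7 kcal/mol, inside the class's margin of 0.8 kcal/mol; here the class's rule comes nearer.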